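The step as drawn is `c1cc(C(Nc2ncnc3c2c(nn3C(C)C)/C=C/c2cccc(c2)O)=O)ccc1-[c:9]1[n:3][n:8][c:5]([n:6][n:1]1)C.[CH:7]1=[CH:2]CC1>>[C@H:2]12CC[C@@H:7]2[C@:9]2([N:1]=[N:6][C@:5]1(C)[N:8]=[N:3]2)c1ccc(cc1)C(=O)Nc1ncnc2c1c(nn2C(C)C)/C=C/c1cc(O)ccc1`. The substrate carries a methyl group on C5 and, on C9, a benzene ring that bears the amide linking it to the rest of the molecule. Each of these two carbons stands between two ring nitrogens: N1 and N3 beside C9, N6 and N8 beside C5. In the cyclobutene, C2 and C7 are the two alkene carbons, and each bears one hydrogen and a ring methylene group. In kind, the step is a cycloaddition of an alkene to a tetrazine, as far as the bicycle that still holds nitrogen.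

Two bonds form, C9-C7 and C5-C2. C7-C2 becomes single, and so do N1-C9, C9-N3, C5-N6 and C5-N8; N6-N1 and N3-N8 rise to double bonds. The groups on C5 and C9 differ, and this raises open questions. Does that difference show in the two new bonds at the transition state? How far has each ring bond changed there? Which partner gives up charge? How large is the barrier, and where does the step finish? Energies and structures were obtained with OrbMol v2, which is a neural network potential. The potential approximates ωB97M-V with def2-TZVPD. Geometries and energies both include a correction from a small network trained on like steps at the potential's target DFT level.

GFN2-xTB yielded both the charges and the Wiberg bond orders. C9-C7 in the transition state, 2.19 Å, is longer than C5-C2, 2.13 Å. The two new bonds appear as C9-C7 with a bond order of 0.26 at the saddle and C5-C2 with a bond order of 0.30. The alkene bond of the cyclobutene appears as C7-C2 with a bond order of 1.53. Around C9 the ring has N1-C9 with a bond order of 1.23 and C9-N3 with a bond order of 1.25. Around C5 it has C5-N6 with a bond order of 1.23 and C5-N8 with a bond order of 1.24. The two links between nitrogens appear as N6-N1 with a bond order of 1.54 and N3-N8 with a bond order of 1.53. As for charge, the cyclobutene has given up electron density at the transition state, and the substrate has taken up electron density at the transition state. For the finished bonds the calculation gives a C9-C7 distance of 1.55 Å in the path's last minimum and C5-C2 measuring 1.54 Å in the path's last minimum.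

Barriers count from the separate molecules, in gas-phase electronic energy. How high, then, is the step? The calculation shows a barrier of 6.9 kcal/mol. The product side comes with a -32.1 kcal/mol reaction energy, between the separate, relaxed molecules of the two sides. The path began from one starting conformer.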